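As someone who makes these rings, I start with what is on the page. Two dienes, `[CH2:1]=[CH:9]/[CH:7]=[CH:2]/C(F)(F)F` and `[CH2:1]=[CH:9]/[CH:7]=[CH:2]/C`, each meet the same amide partner, `[CH2:4]=[CH:8]C(=O)NC`. The one change is the group on C2: trifluoromethyl in one member, methyl in the other. That group sits directly on a reacting atom. C2 gains a bond as C2-C8 forms, and C8 carries the amide group. At the other end of the diene, C1 is a plain methylene end, and C1-C4 forms there. C9-C7 rises to a double bond, while C1-C9, C7-C2 and C4-C8 drop to single bonds, and the product is a six-membered ring.

From the structures one would expect the amide carbonyl to pull density out of the partner's alkene. The forecaster reasoned that the barrier would then depend on how well the diene could feed density to that alkene. The methyl group was thought to push density into the diene and make it a better partner. The forecaster expected the trifluoromethyl group to pull density out of the diene and leave two poor partners facing each other. The forecaster concluded that the methyl member would have the lower barrier and guessed a size for the gap.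

Now the barriers themselves. Unless something else is named, an energy here is an electronic energy at ωB97M-V/def2-TZVP on geometries from B3LYP-D3(BJ)/def2-SVP in the gas phase, and a barrier is counted from the separated molecules. The blind forecast that the methyl member would have the lower barrier does not hold: the barrier in electronic energy above the separated molecules at ωB97M-V/def2-TZVP//B3LYP-D3(BJ)/def2-SVP in the gas phase for the trifluoromethyl member, 15.3 kcal/mol, is lower than that for the methyl member, 17.6 kcal/mol. On the size of the gap, the blind forecast of 4.0 kcal/mol for the gap by which the methyl member would lie below the other, both barriers taken in electronic energy above the separated molecules at ωB97M-V/def2-TZVP//B3LYP-D3(BJ)/def2-SVP in the gas phase, came out 6.3 kcal/mol too large. In the calculation, the barrier in electronic energy above the separated molecules at ωB97M-V/def2-TZVP//B3LYP-D3(BJ)/def2-SVP in the gas phase of the methyl member lies 2.3 kcal/mol above that of the trifluoromethyl member.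

Next come the two transition states, bond by bond. The group stands on C2, so the bond to ask about is C2-C8, and then C1-C4 at the plain end. Bond orders are Wiberg bond orders in the IAO basis, at B3LYP-D3(BJ)/def2-SVP. The two members are about the same in the mean share of their change in bond order that the two forming bonds have made, the share of its change in bond order that C1-C4 has made, the share of its change in bond order that C2-C8 has made and the synchronicity, all at the transition state. And where on the path do the two saddle points stand? The transition state is early in both members.

Both steps end at the ring, `CNC(=O)[C@@H]1CCC=C[C@@H]1C(F)(F)F` for the trifluoromethyl member and `CNC(=O)[C@@H]1CCC=C[C@@H]1C` for the methyl member. Side by side, the reaction energy in electronic energy between the separate, relaxed molecules of the two sides at ωB97M-V/def2-TZVP//B3LYP-D3(BJ)/def2-SVP in the gas phase for the methyl member, -44.1 kcal/mol, is higher than that for the trifluoromethyl member, -46.1 kcal/mol.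

How much hangs on the method? The barrier in electronic energy above the separated molecules at B3LYP-D3(BJ)/def2-SVP in the gas phase for the trifluoromethyl member, 6.9 kcal/mol, is lower than that for the methyl member, 10.5 kcal/mol.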